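`Cl[C:7]1=[C:9](Br)[O:8][C:6](=[O:5])[C:4]1=[O:10]>>[O+:5]#[C-:6].Cl[C:7]([C:9](Br)=[O:8])=[C:4]=[O:10]`

`CC(C)[C:9]1=[C:7](Cl)[C:4](=[O:10])[C:6](=[O:5])[O:8]1>>CC(C)[C:9]([C:7](Cl)=[C:4]=[O:10])=[O:8].[C-:6]#[O+:5]`

The two reactions drawn here belong to one class: read from left to right, each is a loss of carbon monoxide from a furan-2,3-dione to an alpha-oxoketene.

The single change between the two structures is the group on C9: a bromine atom in the bromo member, an isopropyl group in the isopropyl member. Each reactant is a five-membered ring of four carbon atoms and one oxygen atom. Around the ring run C4, C7, C9, O8 and C6. C4 carries the carbonyl oxygen O10, C6 carries the carbonyl oxygen O5, C7 carries a chlorine atom, and C7 and C9 share the carbon-carbon double bond of the ring. Both reactions break two bonds, O8-C6 and C6-C4, and no new bond forms between separate atoms. The ring opens and C6 is cut out of it. In the open chain, O8-C9 rises to a double bond, C7-C9 drops to a single bond and C4-C7 rises to a double bond; in the piece cut out, C6-O5 rises to a triple bond. C9 is an end of neither breaking bond; the varied group stands on this atom, next to O8, which is an end of one. The products are carbon monoxide, made of C6 and O5, and an alpha-oxoketene, in which C7 with its chlorine atom links the carbonyl carbon C9 to the ketene carbon C4.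

The kind of energy and the medium stay the same throughout: electronic energy, in the gas phase; the energies at both levels rest on the geometries optimised at B3LYP-D3(BJ)/def2-SVP; two barriers that lie 1.0 kcal/mol or less apart count as too close to call; the zero of both barriers is the reactant at its lowest located minimum. At B3LYP-D3(BJ)/def2-SVP the barrier is 21.7 kcal/mol for the bromo member and 30.7 kcal/mol for the isopropyl member; the gap is 9.0 kcal/mol, and the lower barrier is the bromo member's. For the bromo member the barrier at B3LYP-D3(BJ)/def2-TZVP is 18.8 kcal/mol, for the isopropyl member it is 28.2 kcal/mol; between the two lies a gap of 9.4 kcal/mol, the bromo member being the lower. With the change of level the bromo member's barrier moves by -2.9 kcal/mol and the isopropyl member's by -2.5 kcal/mol; the gap, the isopropyl member's barrier less the bromo member's, goes from +9.0 kcal/mol to +9.4 kcal/mol: a move of 0.4 kcal/mol. Taking the counted pairs of the class together, 345 pairs of 238 reactions, the median size of a barrier's move is 3.4 kcal/mol, that of a gap's move 0.2 kcal/mol; 0.7 kcal/mol or less holds for eight of ten gaps; of the 196 pairs whose gap is called at B3LYP-D3(BJ)/def2-SVP, the order is kept at B3LYP-D3(BJ)/def2-TZVP by 179, turned round by none and too close to call for 17; this pair is one of those counted. For a further pair of this class, take the gap at B3LYP-D3(BJ)/def2-SVP as the estimate of the gap at B3LYP-D3(BJ)/def2-TZVP, usually to within 0.7 kcal/mol; against a gap's 0.2 kcal/mol, a barrier's own median move is 3.4 kcal/mol: twice as much or more; how true either level is lies outside these numbers. Here the gap moves by 0.4 kcal/mol and so lies within the 0.7 kcal/mol that eight of ten keep; the order of the two holds, with the bromo member the lower at B3LYP-D3(BJ)/def2-SVP as at B3LYP-D3(BJ)/def2-TZVP.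

How often such an estimate holds was counted on some computed cases of the class; for further cases it may hold less often.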